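In `CC(C)(C)C1CC[C:4](=[O+:2][O-:9])[CH2:1]C1>>CC(C)(C)[C@@H]1CC[C:4]([O:2][OH:9])=[CH:1]C1`, H1-O9 forms and H1-C1 breaks. As drawn, from left to right, this step is a 1,4-shift of a hydrogen from the syn alkyl group of a carbonyl oxide to its end oxygen. Reading the drawing as a synthetic chemist does, H1 is bonded to C1, the ring carbon next to C4, and O9 is the end atom of the chain that runs from C4 through O2. The six-membered ring carries a tert-butyl group on the carbon opposite C4. C1-C4 rises to a double bond and C4-O2 drops to a single bond, and the formal charges on O2 and O9 are gone in the product, which has a hydroperoxy group on C4.

That leaves plain questions. How long are the two bonds to H1 at the saddle point? How far has each come there? What is happening around C4? How much does the step cost, and where does it end?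

The calculation locates a saddle point with a single imaginary frequency of 1519i cm-1, and the optimised structure has lengths of 1.40 Å for H1-O9 and 1.33 Å for H1-C1 at the transition state. For scale, the reactant has an H1-C1 distance of 1.11 Å at the reactant end of the path, and the product has an H1-O9 distance of 0.97 Å at the product end of the path.

The bond orders are of Wiberg's kind, in the IAO basis and the charges are IAO charges, at B3LYP-D3(BJ)/def2-SVP. Which of the two bonds to H1 has come further? H1-O9 stands at 40% of its change in bond order at the transition state, and H1-C1 stands at 44% of its change in bond order. Set side by side, H1-C1 and H1-O9 are about equally far along at the transition state, with a synchronicity of 0.95 at the transition state. What of the two bonds around C4? They show a bond order of 1.31 for C1-C4 at the transition state and a bond order of 1.32 for C4-O2. And what charge does H1 carry as it crosses? The comparison puts H1 with a charge of 0.15 e at the reactant end of the path beside H1 with a charge of 0.24 e at the transition state.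

Where does this structure lie between the two ends? The saddle point is central, and the path has a single stage.

Now the cost of the step. Unless the sentence names something else, read every energy as electronic energy at ωB97M-V/def2-TZVP on geometries from B3LYP-D3(BJ)/def2-SVP in the gas phase and every barrier as measured from the minimum at the reactant end of the path. How high is the climb? The calculation gives a barrier of 14.6 kcal/mol above the minimum at the reactant end of the path, in electronic energy at ωB97M-V/def2-TZVP//B3LYP-D3(BJ)/def2-SVP in the gas phase. And where does the step finish? Computed, it ends with a reaction energy that comes to -20.9 kcal/mol between the minima at the two ends of the path, in electronic energy at ωB97M-V/def2-TZVP//B3LYP-D3(BJ)/def2-SVP in the gas phase.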